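In `N#C[C:1](=[CH2:9])[CH-:5][N+:4]#[C:8]C1CC1>>N#C[C:1]1=[CH:5][N:4]=[C:8](C2CC2)[CH2:9]1`, C1 carries a cyano group and is double-bonded to the methylene carbon C9, and C8 carries a cyclopropyl group. The step drawn here, read from left to right, is a 1,5-electrocyclisation of a C-vinyl nitrile ylide. The reactant is an open chain, neutral overall, with two formal charges on neighbouring atoms: C5, which bears one hydrogen, is the negative end, and N4 is the positive one. Its backbone runs from C9 through C1, C5 and N4 to C8, with a carbon-carbon double bond at one end and a carbon-nitrogen triple bond at the other. In this structure C8 has two neighbours, N4 and the cyclopropyl group. The product is an uncharged five-membered ring of four carbons and one nitrogen, made up of C1, C5, N4, C8 and C9. The new bond is C8-C9, which closes the ring between the methylene carbon and the carbon bearing the cyclopropyl group. The drawing has no bond that breaks. C1-C9 drops to a single bond, C5-C1 rises to a double bond, and C8-N4 is drawn double on the product side. In the product, C8 has three neighbours, and the cyano group stands on a carbon of the new ring double bond. By reaction energy is meant the difference between the reactant and the product, each at its lowest located minimum; the two levels differ in how the energy is computed, not in the structures: the geometries are those of B3LYP-D3(BJ)/def2-SVP; the comparison is of electronic energies in the gas phase. At B3LYP-D3(BJ)/def2-SVP this step's reaction energy is -43.7 kcal/mol; at ωB97M-V/def2-TZVP it is -52.4 kcal/mol: a shift of -8.7 kcal/mol. Over 145 counted steps of this class, the median shift is -8.9 kcal/mol, with eight of ten between -9.8 kcal/mol and -7.4 kcal/mol; this step, one of those counted, lies inside that span. With a further step of this class in hand, take 8.9 kcal/mol off its reaction energy at B3LYP-D3(BJ)/def2-SVP to estimate the one at ωB97M-V/def2-TZVP, give or take 1.5 kcal/mol (how far that span reaches from its median); the margin tells how well the one level can stand in for the other in this class, not how accurate either is. Applied to this step, the rule turns -43.7 kcal/mol into -52.6 kcal/mol (less 8.9 kcal/mol); at ωB97M-V/def2-TZVP the calculation gives -52.4 kcal/mol, 0.2 kcal/mol away, inside the margin; the rule aside, 8.7 kcal/mol separates the value at B3LYP-D3(BJ)/def2-SVP from the value at ωB97M-V/def2-TZVP.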